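Start with the two dienes as drawn. The fluoro member, `[CH2:5]=[CH:2]/[CH:3]=[CH:9]/F`, carries a fluorine on C9, and the methoxy member, `[CH2:5]=[CH:2]/[CH:3]=[CH:9]/OC`, carries a methoxy group on that same carbon. The partner in both is the quinone `O=C1[CH:4]=[CH:8]C(=O)C(Br)=C1`. Its reacting carbons, C8 and C4, each bear one hydrogen and each sit next to a carbonyl group, and the bromine stands across the ring on the other double bond. The far end of the diene, C5, is a plain methylene. In each reaction C5-C8 and C9-C4 form, C2-C3 rises to a double bond, and C5-C2, C3-C9 and C8-C4 each drop to a single bond. The one group that differs thus stands directly on an atom that gains a bond.

From the structures one would expect that group to show up directly in the barrier. The forecaster reasoned that the methoxy oxygen would push electron density along the diene toward C5. It thought this would make the diene a far better partner for the quinone. The forecaster judged that fluorine would leave the diene about as reactive as one with no group at all. The forecaster concluded that the methoxy member would have the lower barrier, and it guessed how wide the gap would be.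

Barriers are counted from the separated molecules; unless something else is named they are given in electronic energy, in the gas phase, at ωB97M-V/def2-TZVP//B3LYP-D3(BJ)/def2-SVP. The members are compared by their exo transition states, and the endo ones are left out. The blind forecast that the methoxy member would have the lower barrier holds: the barrier in electronic energy above the separated molecules at ωB97M-V/def2-TZVP//B3LYP-D3(BJ)/def2-SVP in the gas phase for the methoxy member, 14.5 kcal/mol, is lower than that for the fluoro member, 16.6 kcal/mol. On the size of the gap, the blind forecast of 4.0 kcal/mol for the gap by which the methoxy member would lie below the other, both barriers taken in electronic energy above the separated molecules at ωB97M-V/def2-TZVP//B3LYP-D3(BJ)/def2-SVP in the gas phase, came out 1.9 kcal/mol too large, which counts as a hit. For the one swap on C9, the barrier in electronic energy above the separated molecules at ωB97M-V/def2-TZVP//B3LYP-D3(BJ)/def2-SVP in the gas phase of the fluoro member lies 2.1 kcal/mol above that of the methoxy member. At the level used for the geometries, the barrier in electronic energy above the separated molecules at B3LYP-D3(BJ)/def2-SVP in the gas phase for the methoxy member, 7.3 kcal/mol, is lower than that for the fluoro member, 9.9 kcal/mol.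

Now the transition states, bond by bond. The bond to ask about next is C9-C4, the one that closes at the carbon carrying the group. C9-C4 at the transition state of the methoxy member, 2.41 Å, is longer than that bond at the transition state of the fluoro member, 2.29 Å. At the methylene end of the diene, C5-C8 at the transition state of the fluoro member, 2.21 Å, is longer than that bond at the transition state of the methoxy member, 2.08 Å.

The two forming bonds can also be set against each other within each member. Bond orders are Wiberg bond orders in the IAO basis, at B3LYP-D3(BJ)/def2-SVP. At the transition state of the methoxy member, C5-C8 is further along than C9-C4, and C5-C8 and C9-C4 are about equally far along at the transition state of the fluoro member. For how evenly the pair forms, the synchronicity at the transition state of the methoxy member, 0.74, is smaller than that at the transition state of the fluoro member, 0.93. Taking the pair as a whole, the mean share of their change in bond order that the two forming bonds have made at the transition state of the methoxy member, 37%, and that at the transition state of the fluoro member, 34%, are about the same. As for the place on the path, the transition state is early in both members.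

Each product carries a new six-membered ring and keeps the bromine on its remaining ring double bond. For the whole step, the reaction energy in electronic energy between the separate, relaxed molecules of the two sides at ωB97M-V/def2-TZVP//B3LYP-D3(BJ)/def2-SVP in the gas phase for the fluoro member, -45.6 kcal/mol, is lower than that for the methoxy member, -40.1 kcal/mol.

And the C9-C4 distance at the transition state, beside the barrier?

In this pair the lower barrier in electronic energy above the separated molecules at ωB97M-V/def2-TZVP//B3LYP-D3(BJ)/def2-SVP in the gas phase goes with the longer C9-C4 distance at the transition state.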